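`C[C:1](=[O:8])[C-:9](C)[N+:6]#[C:3]c1ccc(F)cc1`

A: One group differs between the two structures: the group on C3 is 4-fluorophenyl in one member and isobutyl in the other. The first member runs as `C[C:1](=[O:8])[C-:9](C)[N+:6]#[C:3]c1ccc(F)cc1>>C[c:1]1[o:8][c:3](-c2ccc(F)cc2)[n:6][c:9]1C`. The second starts from `CC(=O)[C-](C)[N+]#CCC(C)C` and ends as `Cc1nc(CC(C)C)oc1C`.

B: Read the reactant for me. What is bonded to what?

A: C3 is triply bonded to N6, which carries the positive charge. N6 is joined to C9, which carries the negative charge and a methyl group. C9 is joined to C1, the carbonyl carbon that holds O8. Each product is a five-membered ring.

B: And where does the changed group sit relative to all this?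

A: Directly on a reacting atom. C3-O8 forms, and the group stands on C3, the carbon that receives the oxygen.

B: Then two things are open. How high is the barrier in each member, and what does the new bond look like at each transition state?

A: Take the energies now. Energies are given in electronic energy at ωB97M-V/def2-TZVP//B3LYP-D3(BJ)/def2-SVP in the gas phase and a barrier is counted from the reactant at its lowest located minimum, unless something else is named. In the calculation, going from the 4-fluorophenyl member to the isobutyl member lowers the barrier in electronic energy above the reactant at its lowest located minimum at ωB97M-V/def2-TZVP//B3LYP-D3(BJ)/def2-SVP in the gas phase by 3.0 kcal/mol, from 4.3 kcal/mol to 1.3 kcal/mol.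

B: Now the transition states. What is the distance between C3 and O8 in each?

A: C3-O8 at the transition state of the isobutyl member, 2.47 Å, is shorter than that bond at the transition state of the 4-fluorophenyl member, 2.56 Å. For the bond itself, the bond orders are of Wiberg's kind, in the IAO basis, at B3LYP-D3(BJ)/def2-SVP.

B: How far has C3-O8 come in each member?

A: The share of its change in bond order that C3-O8 has made at the transition state of the 4-fluorophenyl member, 8%, and that at the transition state of the isobutyl member, 10%, are about the same. The transition state is early in both members.

B: Where does each step end?

A: The reaction energy in electronic energy between the reactant and the product, each at its lowest located minimum at ωB97M-V/def2-TZVP//B3LYP-D3(BJ)/def2-SVP in the gas phase for the 4-fluorophenyl member, -50.7 kcal/mol, and that for the isobutyl member, -50.7 kcal/mol, are about the same.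

B: Does the C3-O8 distance at the transition state go along with the barrier here?

A: In this pair the lower barrier in electronic energy above the reactant at its lowest located minimum at ωB97M-V/def2-TZVP//B3LYP-D3(BJ)/def2-SVP in the gas phase goes with the shorter C3-O8 distance at the transition state.

B: Now the barriers at the level of the geometries.

A: The barrier in electronic energy above the reactant at its lowest located minimum at B3LYP-D3(BJ)/def2-SVP in the gas phase for the 4-fluorophenyl member, 3.2 kcal/mol, and that for the isobutyl member, 3.0 kcal/mol, are about the same.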